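`CCOc1ccc(/[C:3]([N:7]=[N+:6]=[N-:1])=[N:5]\C)cc1`

C3 carries an aryl ring with an ethoxy group in the para position, and it stands between two nitrogens. One is N7, the inner atom of the azide chain of N7, N6 and N1. The other is N5, which is double-bonded to C3 and bears a methyl group. As drawn, N6 has a formal positive charge and the terminal N1 a formal negative one, whereas the drawn product has no formal charges. The reaction as drawn is `CCOc1ccc(/[C:3]([N:7]=[N+:6]=[N-:1])=[N:5]\C)cc1>>CCOc1ccc(-[c:3]2[n:7][n:6][n:1][n:5]2C)cc1`.

As drawn, from left to right, this step is an azide-tetrazole ring closure.

On the product side N1 and N5 are joined: N5-N1 forms, and it is the one bond drawn anew. The link joins the two ends of the chain that runs through N5, C3, N7, N6 and N1. The drawn product holds a five-membered ring of one carbon and four nitrogens, with the aryl group on the ring carbon and the methyl group on a ring nitrogen. The bonds C3-N7, N5-C3 and N6-N1 each link the same two atoms on both sides of the arrow. The ethoxy group, the aryl ring and the methyl group stand outside the set of bonds that change.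

Two conventions apply to all that comes next. For the energies, the level is B3LYP-D3(BJ)/def2-SVP in the gas phase and the energies are given in electronic energy, unless something else is named; a barrier is counted from the minimum at the reactant end of the path. For the bonds, the charges are IAO charges and the bond orders are of Wiberg's kind, in the IAO basis.

Where does the transition state lie? The transition state lies at 31% of the stretch of the path in which the bonds change. How far have the bond changes come there? Judged by how far the bond changes have come, the transition state is early. In how many stages do the bonds change? Along the path the bonds change in one stage. How high is the transition state? The climb comes out as a barrier in electronic energy above the minimum at the reactant end of the path at B3LYP-D3(BJ)/def2-SVP in the gas phase that comes to 12.8 kcal/mol. Beside it stands a barrier in electronic energy above the minimum at the reactant end of the path at ωB97M-V/def2-TZVP//B3LYP-D3(BJ)/def2-SVP in the gas phase that comes to 13.7 kcal/mol.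

The bond to look at along the path is N5-N1, which closes the ring. 51% into the stretch of the path in which the bonds change, the electronic energy at B3LYP-D3(BJ)/def2-SVP in the gas phase stands at 10.8 kcal/mol above the minimum at the reactant end of the path; N5-N1 is 1.98 Å long (bond order 0.53). At what point of the stretch is N5-N1 half changed? N5-N1 is half changed at 58% of the stretch of the path in which the bonds change. Again N5-N1 is the bond to read. 96% into the stretch of the path in which the bonds change, the electronic energy at B3LYP-D3(BJ)/def2-SVP in the gas phase stands at 12.1 kcal/mol below the minimum at the reactant end of the path; N5-N1 is 1.45 Å long (bond order 1.11). At 96% of that stretch the path is not yet at its end: the energy there lies 6.2 kcal/mol above the minimum at the product end of the path. The step carries a reaction energy of -18.3 kcal/mol in electronic energy between the minima at the two ends of the path at B3LYP-D3(BJ)/def2-SVP in the gas phase.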